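Let us begin with what the two paths share, and you can draw it with me: the same pair of molecules, `C=CC[N:9]=[N+:5]=[N-:3]` and `C[C:2](C1CCC1)=[CH2:8]`. In the azide, N9 carries the allyl chain, N5 stands in the middle and N3 is the terminal nitrogen. In the alkene, C2 is the substituted carbon, bearing a methyl group and a cyclobutyl ring, and C8 is the methylene end. What must happen? The three nitrogens and the two carbons have to close into one ring of five atoms, and you get it by joining the two ends of the azide to the two ends of the alkene. Two bonds form in each path. C8-C2 drops to a single bond, and N9-N5 drops to a single bond, whichever way the ends are paired.

Where, then, is the fork? There are two ways to pair those ends. On the substituted carbon at terminal nitrogen path, N3 bonds to C2 and N9 bonds to C8: `C=CC[N:9]=[N+:5]=[N-:3].C[C:2](C1CCC1)=[CH2:8]>>C=CC[N:9]1[N:5]=[N:3][C@@:2](C)(C2CCC2)[CH2:8]1`. That gives the ring `C=CC[N:9]1[CH2:8][C@:2](C)(C2CCC2)[N:3]=[N:5]1`, where C2 is bonded to N3 and C8 is bonded to N9, the nitrogen with the allyl chain. On the substituted carbon at substituted nitrogen path, N9 bonds to C2 and N3 bonds to C8: `C=CC[N:9]=[N+:5]=[N-:3].C[C:2](C1CCC1)=[CH2:8]>>C=CC[N:9]1[N:5]=[N:3][CH2:8][C@:2]1(C)C1CCC1`. That gives the ring `C=CC[N:9]1[N:5]=[N:3][CH2:8][C@:2]1(C)C1CCC1`, where C2 is bonded directly to the nitrogen with the allyl chain.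

A word on terms before we go on: by bond order is meant the Wiberg bond order in the IAO basis, by charge the IAO charge, at B3LYP-D3(BJ)/def2-SVP. Now the open questions. How far have the new bonds come at each transition state? How high is each barrier? And what differs between the two saddle points?

Take the substituted carbon at terminal nitrogen path. The reacting atoms form a ring of five atoms at its transition state. And the two new bonds? N9-C8 at the transition state of the substituted carbon at terminal nitrogen path, 2.15 Å, and N3-C2, 2.17 Å, are about the same. Turn now to the substituted carbon at substituted nitrogen path, again with a ring of five reacting atoms. What do its two new bonds show? N9-C2 at the transition state of the substituted carbon at substituted nitrogen path, 2.21 Å, is longer than N3-C8, 2.11 Å. And where do these saddle points stand on the way from the molecules to the ring? The transition state is early in both paths.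

Now you are ready for energies, and you need the ground rule: unless the sentence names something else, read every energy as electronic energy at ωB97M-V/def2-TZVP on geometries from B3LYP-D3(BJ)/def2-SVP in the gas phase and every barrier as measured from the separated molecules. Put the two barriers side by side, and the barrier in electronic energy above the separated molecules at ωB97M-V/def2-TZVP//B3LYP-D3(BJ)/def2-SVP in the gas phase on the substituted carbon at terminal nitrogen path, 21.5 kcal/mol, and that on the substituted carbon at substituted nitrogen path, 20.5 kcal/mol, are about the same. What is the gap between them? The barrier in electronic energy above the separated molecules at ωB97M-V/def2-TZVP//B3LYP-D3(BJ)/def2-SVP in the gas phase of the substituted carbon at substituted nitrogen path and that of the substituted carbon at terminal nitrogen path lie 1.0 kcal/mol apart, which counts as about the same. Can you name a winner from that? The substituted carbon at substituted nitrogen path and the substituted carbon at terminal nitrogen path lie too close to name a winner.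

Still, the two transition states are different structures, and you can ask what differs, one atom at a time. Begin with N9. The charge on N9 at the transition state of the substituted carbon at substituted nitrogen path, -0.23 e, is more negative than that at the transition state of the substituted carbon at terminal nitrogen path, -0.20 e. What about N3? The charge on N3 at the transition state of the substituted carbon at terminal nitrogen path, -0.20 e, and that at the transition state of the substituted carbon at substituted nitrogen path, -0.18 e, are about the same. Now the alkene carbons, where the pairing has changed. The calculation finds a charge of -0.25 e on C8 at the transition state of the substituted carbon at terminal nitrogen path, beside a charge of 0.02 e on C2. Across the fork, the optimised structure has a charge of -0.31 e on C8 at the transition state of the substituted carbon at substituted nitrogen path and a charge of 0.08 e on C2.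

Move from the saddle points to the rings you drew. How do the two products compare with the starting molecules? The reaction energy in electronic energy between the separate, relaxed molecules of the two sides at ωB97M-V/def2-TZVP//B3LYP-D3(BJ)/def2-SVP in the gas phase on the substituted carbon at terminal nitrogen path, -33.5 kcal/mol, is lower than that on the substituted carbon at substituted nitrogen path, -31.6 kcal/mol. One more comparison of the two barriers remains: the barrier in electronic energy above the separated molecules at B3LYP-D3(BJ)/def2-SVP in the gas phase on the substituted carbon at terminal nitrogen path, 14.3 kcal/mol, is higher than that on the substituted carbon at substituted nitrogen path, 13.1 kcal/mol.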